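The ring in which the bonds change has five atoms at the saddle point of `[CH2:7]=[S+:8][O-:3].C[C:4](C)=[CH:1]C=O>>C[C:4]1(C)[CH2:7][S:8][O:3][C@@H:1]1C=O`: C7, S8, O3, C1 and C4. The step drawn here, read from left to right, is a 1,3-dipolar cycloaddition of a sulfine (a thiocarbonyl oxide) to an alkene. In `[CH2:7]=[S+:8][O-:3]`, C7 is doubly bonded to S8, S8 carries the positive formal charge and O3 carries the negative one. In `C[C:4](C)=[CH:1]C=O`, C4 bears two methyl groups and is doubly bonded to C1, and C1 bears the formyl group. Two bonds form, C7-C4 and O3-C1. C7-S8 drops to a single bond, and C4-C1 drops to a single bond. The product `C[C:4]1(C)[CH2:7][S:8][O:3][C@@H:1]1C=O` has a ring made of C4, C7, S8, O3 and C1, with the two methyl groups on C4 and the formyl group on C1.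

The saddle point treated here is exo, with the formyl group s-cis to the reacting C4-C1 double bond. It and the minima on both sides were optimised at B3LYP-D3(BJ)/def2-SVP in gas phase, and every other level is a single point on those geometries. Three questions are open. How high is the barrier at the level of the optimisation? What barrier does each of the other levels assign to the same structures? And how far does each of those barriers stand from the first one?

Unless something else is named, an energy here is an electronic energy at B3LYP-D3(BJ)/def2-SVP in the gas phase, and a barrier is counted from the separated molecules. The optimisation's own level gives a barrier of 9.6 kcal/mol in electronic energy above the separated molecules at B3LYP-D3(BJ)/def2-SVP in the gas phase. The first single point brings a barrier of 18.5 kcal/mol in electronic energy above the separated molecules at B3LYP/def2-SVP//B3LYP-D3(BJ)/def2-SVP in the gas phase. The second yields a barrier of 12.8 kcal/mol in electronic energy above the separated molecules at M06-2X/6-31G(d)//B3LYP-D3(BJ)/def2-SVP in the gas phase. The next two levels share a functional and differ in basis set. Of this pair, the one with the basis set already met in the optimisation gives a barrier of 14.8 kcal/mol in electronic energy above the separated molecules at ωB97X-D/def2-SVP//B3LYP-D3(BJ)/def2-SVP in the gas phase. The other gives a barrier of 23.0 kcal/mol in electronic energy above the separated molecules at ωB97X-D/def2-TZVP//B3LYP-D3(BJ)/def2-SVP in the gas phase.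

The other end of the path can be put to the same levels, taken in the same order. What does the step release between the separated molecules and the product? The optimisation's own level assigns the step a -38.2 kcal/mol reaction energy in electronic energy between the separate, relaxed molecules of the two sides at B3LYP-D3(BJ)/def2-SVP in the gas phase. The first two single points give a -29.8 kcal/mol reaction energy in electronic energy between the separate, relaxed molecules of the two sides at B3LYP/def2-SVP//B3LYP-D3(BJ)/def2-SVP in the gas phase and a -48.5 kcal/mol reaction energy in electronic energy between the separate, relaxed molecules of the two sides at M06-2X/6-31G(d)//B3LYP-D3(BJ)/def2-SVP in the gas phase. The pair that shares a functional gives a -43.9 kcal/mol reaction energy in electronic energy between the separate, relaxed molecules of the two sides at ωB97X-D/def2-SVP//B3LYP-D3(BJ)/def2-SVP in the gas phase and a -26.6 kcal/mol reaction energy in electronic energy between the separate, relaxed molecules of the two sides at ωB97X-D/def2-TZVP//B3LYP-D3(BJ)/def2-SVP in the gas phase.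

What remains is the third question, the distance of each barrier from the one at the level of the optimisation. For the first single point, in electronic energy in the gas phase, the change from B3LYP-D3(BJ)/def2-SVP to B3LYP/def2-SVP//B3LYP-D3(BJ)/def2-SVP raises the barrier, counted from the separated molecules, by 8.9 kcal/mol. For the second, in electronic energy in the gas phase, the change from B3LYP-D3(BJ)/def2-SVP to M06-2X/6-31G(d)//B3LYP-D3(BJ)/def2-SVP raises the barrier, counted from the separated molecules, by 3.2 kcal/mol. For the third, in electronic energy in the gas phase, the change from B3LYP-D3(BJ)/def2-SVP to ωB97X-D/def2-SVP//B3LYP-D3(BJ)/def2-SVP raises the barrier, counted from the separated molecules, by 5.2 kcal/mol. For the fourth, with the basis set changed as well, in electronic energy in the gas phase, the change from B3LYP-D3(BJ)/def2-SVP to ωB97X-D/def2-TZVP//B3LYP-D3(BJ)/def2-SVP raises the barrier, counted from the separated molecules, by 13.4 kcal/mol.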